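Two bonds change in `CS(=O)(=O)N1CCC([C@@H](O)c2c(Cc3ccccc3)nc[n:4]c2)CC1.C[CH2:1][Br:2]>>O=S(C)(N1CCC(CC1)[C@@H](O)c1c[n+:4](cnc1Cc1ccccc1)[CH2:1]C)=O.[Br-:2]`: N4-C1 forms and C1-Br2 breaks. The substrate contains a six-membered aromatic ring with two ring nitrogens. That ring also bears a benzyl group and, on the adjacent carbon, a hydroxy-bearing carbon linked to a piperidine ring with a methylsulfonyl group on its nitrogen. One of the two ring nitrogens, N4, is the atom that bonds to C1. C1 is the methylene carbon of the bromoethane, bonded to Br2 and to a methyl group. In the product N4 carries a formal positive charge and Br2 stands as a bromide anion. The drawing shows an SN2 attack on an alkyl halide by the ring nitrogen of a pyridine-type ring. How high is the barrier of this step? Which kind of energy does a quoted barrier refer to, and from which zero is it counted?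

Throughout this paragraph, gas-phase electronic energy is meant, counted from the separate molecules, unless noted. The origin of both geometries and energies is OrbMol v2, which is a neural network potential. In this setting this step has a barrier of 28.1 kcal/mol, in electronic energy, above the separated molecules. The path was traced from a single starting conformer.

The barrier measured from the separated molecules goes up by 13.3 kcal/mol when free energy (298 K and 1 atm, low modes treated after Grimme) takes the place of electronic energy. In that treatment each vibration lies between an oscillator and a free rotor, and the softer the vibration, the closer to the rotor. In this kind of energy this step has a barrier of 41.4 kcal/mol, in free energy, above the separated molecules.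

From where is the barrier counted? The substrate and the bromoethane offer a second zero, the pair that they form. Back in electronic energy, this second zero gives a barrier of 33.6 kcal/mol, in electronic energy, above the complex of both partners. Between the two zeros, from the complex of both partners the electronic barrier is 5.5 kcal/mol higher than from the separate molecules. In free energy, the second zero gives a barrier of 34.8 kcal/mol, in free energy, above the complex of the two partners. The potential imitates ωB97M-V in def2-TZVPD.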